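`O=[c:8]1[o:4][n:3][c:2](-[c:5]2cccnc2)[o:6]1>>O=[C:8]=[O:4].c1cnc[c:5]([N:3]=[C:2]=[O:6])c1`

`O=[c:8]1[o:4][n:3][c:2](-[c:5]2ccccn2)[o:6]1>>O=[C:8]=[O:4].c1cc[c:5]([N:3]=[C:2]=[O:6])nc1`

As drawn, from left to right, either reaction is a loss of carbon dioxide from a dioxazolone to an isocyanate (the Lossen type).

The 3-pyridyl member and the 2-pyridyl member start from the same five-membered ring, a dioxazolone carrying a pyridine ring. Going around the dioxazolone, C8 is bonded to O4, O4 to N3, N3 to C2, C2 to O6, and O6 back to C8. C8 also carries a carbonyl oxygen outside the ring, and C2 holds the pyridine ring through C5. In both members, C5-N3 forms, while C5-C2, N3-O4 and C8-O6 break. The pyridine ring leaves C2 and ends up on N3. O4-C8 rises to a double bond, and so does C2-O6.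

The one change between the members is the position of the ring nitrogen in the pyridine ring. C5, the ring atom attached to the dioxazolone, is itself a reacting atom: it gains a bond to N3 and loses its bond to C2. In the 2-pyridyl member the ring nitrogen is bonded directly to C5, right next to that reacting atom. In the 3-pyridyl member one ring carbon stands between the ring nitrogen and C5.

C8 leaves with its two oxygens as carbon dioxide. N3, C2 and O6 stay on C5 as an isocyanate group, giving 3-pyridyl isocyanate from the 3-pyridyl member and 2-pyridyl isocyanate from the 2-pyridyl member.

The numbers compared are electronic energies at B3LYP-D3(BJ)/def2-SVP; the geometries come from the gas phase for both media; a barrier means, for both members, the height above the reactant at its lowest located minimum; at 1.0 kcal/mol or less a gap counts as too close to call.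

For the 3-pyridyl member the barrier in the gas phase is 42.2 kcal/mol, for the 2-pyridyl member it is 41.5 kcal/mol, a gap of 0.7 kcal/mol: too close to call.

The 3-pyridyl member's barrier stands at 42.2 kcal/mol and the 2-pyridyl member's at 41.1 kcal/mol in a conductor-like polarizable continuum model of acetonitrile, a gap of 1.1 kcal/mol with the 2-pyridyl member as the lower.

With the change of medium the 3-pyridyl member's barrier moves by 0.0 kcal/mol and the 2-pyridyl member's by -0.4 kcal/mol; taken as the 2-pyridyl member's barrier less the 3-pyridyl member's, the gap is -0.7 kcal/mol in the gas phase and -1.1 kcal/mol in the conductor-like model of acetonitrile, a move of 0.4 kcal/mol.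

Over 269 counted pairs, made of 190 reactions of this class, the same change of medium moves a barrier by 0.7 kcal/mol in the median and a pair's gap by 0.4 kcal/mol, sizes without sign; eight of ten gaps move by 0.9 kcal/mol or less; taken over the 63 pairs whose gap is called in the gas phase: the same order in the conductor-like model of acetonitrile in 51, the other order in none, too close to call in 12; this pair is among those counted.

Where a further pair of the class comes in, the gap in the conductor-like model of acetonitrile is estimated as the gap in the gas phase, plus or minus 0.9 kcal/mol in eight cases of ten; a single barrier moves further, though by less than twice as much: 0.7 kcal/mol in the median against 0.4 kcal/mol; what is counted is what the change of medium does to a pair's gap, not the error of the continuum model.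

For this pair the gap's move is 0.4 kcal/mol: within the 0.9 kcal/mol that covers eight cases of ten; the order of the two is too close to call in the gas phase and called in the conductor-like model of acetonitrile, with the 2-pyridyl member the lower.

How often such an estimate holds was counted on some computed cases of the class; for further cases it may hold less often.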